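Student: When somebody quotes the barrier of this cycloaddition, which number do they mean?

Let us begin with what is drawn. The first molecule, `C[CH:2]=[N+:6]=[N-:5]`, is a chain of three reacting atoms: C2, which carries a methyl group and one hydrogen, then N6 with a formal positive charge, then the terminal N5 with a formal negative charge. The second molecule, `COC(=O)[C:9]#[C:1]C(F)(F)F`, has a triple bond between C9 and C1. C9 bears the methyl ester group and C1 bears the trifluoromethyl group. In the product `COC(=O)[C:9]1=[C:1](C(F)(F)F)[C@H:2](C)[N:6]=[N:5]1` the bond C2-C1 forms and the bond N5-C9 forms. The triple bond C1-C9 drops to a double bond, and C2-N6 drops to a single bond. The reacting atoms make a ring of five atoms at the transition state.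

Before any number, here is how a forecaster who saw only the structures went about it. The forecaster reasoned that the methyl group on C2 should make the diazo partner a good donor of electrons. It reasoned that the ester and the trifluoromethyl group should make the alkyne a very good acceptor. From this pairing it expected a low barrier for a cycloaddition. For the reaction energy the forecaster argued that two strong single bonds would replace one weak alkyne bond and the weak bonding of the diazo unit, so that the step should release a great deal of energy.

Now we need a convention: energies are given in electronic energy at ωB97M-V/def2-TZVP//B3LYP-D3(BJ)/def2-SVP in the gas phase, unless something else is named, and a barrier is counted from the separated molecules. For this saddle point the calculation finds a 2.7 kcal/mol barrier in electronic energy above the separated molecules at ωB97M-V/def2-TZVP//B3LYP-D3(BJ)/def2-SVP in the gas phase. On the height of that climb, the blind forecast of 9.0 kcal/mol for the barrier in electronic energy above the separated molecules at ωB97M-V/def2-TZVP//B3LYP-D3(BJ)/def2-SVP in the gas phase was 6.3 kcal/mol too high. The product side comes out with a -64.7 kcal/mol reaction energy in electronic energy between the separate, relaxed molecules of the two sides at ωB97M-V/def2-TZVP//B3LYP-D3(BJ)/def2-SVP in the gas phase. The blind forecast of -47.0 kcal/mol for the reaction energy in electronic energy between the separate, relaxed molecules of the two sides at ωB97M-V/def2-TZVP//B3LYP-D3(BJ)/def2-SVP in the gas phase was 17.7 kcal/mol too high.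

Your question really starts here, with the same geometries and other levels: with the saddle point and the minima on both sides kept as optimised at B3LYP-D3(BJ)/def2-SVP, the barrier in electronic energy above the separated molecules in the gas phase comes to -1.0 kcal/mol at B3LYP-D3(BJ)/def2-SVP, -1.5 kcal/mol at PBE0-D3(BJ)/def2-SVP, 5.0 kcal/mol at ωB97X-D/def2-TZVP and 2.7 kcal/mol at ωB97M-V/def2-TZVP. Taking the geometry's own level as the point of comparison, set against B3LYP-D3(BJ)/def2-SVP, PBE0-D3(BJ)/def2-SVP//B3LYP-D3(BJ)/def2-SVP moves the barrier, counted from the separated molecules, by 0.6 kcal/mol, which counts as about the same, both in electronic energy in the gas phase. Likewise, set against B3LYP-D3(BJ)/def2-SVP, ωB97X-D/def2-TZVP//B3LYP-D3(BJ)/def2-SVP raises the barrier, counted from the separated molecules, by 6.0 kcal/mol, both in electronic energy in the gas phase.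

The medium comes last. For acetonitrile, going from the gas phase to a conductor-like polarizable continuum model of acetonitrile at B3LYP-D3(BJ)/def2-SVP, in electronic energy, lowers the barrier, counted from the separated molecules, by 1.1 kcal/mol. With the other model of that solvent, going from the gas phase to the SMD (solvation model based on density) continuum model of acetonitrile at B3LYP-D3(BJ)/def2-SVP, in electronic energy, lowers the barrier, counted from the separated molecules, by 1.3 kcal/mol. For toluene, going from the gas phase to a conductor-like polarizable continuum model of toluene at B3LYP-D3(BJ)/def2-SVP, in electronic energy, moves the barrier, counted from the separated molecules, by 0.5 kcal/mol, which counts as about the same, and going from the gas phase to the SMD (solvation model based on density) continuum model of toluene at B3LYP-D3(BJ)/def2-SVP, in electronic energy, moves the barrier, counted from the separated molecules, by 0.4 kcal/mol, which counts as about the same.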